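`Fc1c(F)c(F)c([N:8]=[N+:7]=[N-:1])c(F)c1F.C[C:2](C)=[CH:6]OC(F)(F)F`

Five atoms, N8, N7, N1, C6 and C2, make up the ring in which the bonds change in `Fc1c(F)c(F)c([N:8]=[N+:7]=[N-:1])c(F)c1F.C[C:2](C)=[CH:6]OC(F)(F)F>>C[C:2]1(C)[N:8](c2c(F)c(F)c(F)c(F)c2F)[N:7]=[N:1][C@H:6]1OC(F)(F)F`. The step drawn here, read from left to right, is a 1,3-dipolar cycloaddition of an azide to an alkene. The nitrogen N8 carries the pentafluorophenyl group, C2 carries two methyl groups, and C6 carries one hydrogen and the trifluoromethoxy group. Two bonds form, N8-C2 and N1-C6; C2-C6 drops to a single bond, and so does N8-N7. The saddle point on this path is one structure, yet its barrier can be quoted as several numbers, all of them correct. How high is that barrier? In which kind of energy is it counted, and from which zero?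

Unless something else is named, barriers are counted from the separated molecules and given in electronic energy, in the gas phase, at ωB97M-V/def2-TZVP//B3LYP-D3(BJ)/def2-SVP. On that footing the climb comes out as a barrier of 19.7 kcal/mol at ωB97M-V/def2-TZVP//B3LYP-D3(BJ)/def2-SVP in the gas phase, in electronic energy, above the separated molecules. What happens when the bare electronic energy gives way to the next kinds of energy? Next on the ladder comes a barrier of 20.7 kcal/mol at ωB97M-V/def2-TZVP//B3LYP-D3(BJ)/def2-SVP in the gas phase, in electronic energy with zero-point energy, above the separated molecules. The enthalpy of activation is the enthalpy of the transition state minus the enthalpy of the reactants. For that quantity the calculation has a barrier of 20.2 kcal/mol at ωB97M-V/def2-TZVP//B3LYP-D3(BJ)/def2-SVP in the gas phase, in enthalpy, above the separated molecules. Free energy enters with a barrier of 34.1 kcal/mol at ωB97M-V/def2-TZVP//B3LYP-D3(BJ)/def2-SVP in the gas phase, in free energy (harmonic, 1 atm), above the separated molecules. The treatment of the low modes brings a barrier of 35.5 kcal/mol at ωB97M-V/def2-TZVP//B3LYP-D3(BJ)/def2-SVP in the gas phase, in free energy (low modes after Grimme, 1 atm), above the separated molecules. The standard state comes at the end of the ladder, and the harmonic treatment carries a barrier of 32.2 kcal/mol at ωB97M-V/def2-TZVP//B3LYP-D3(BJ)/def2-SVP in the gas phase, in free energy (harmonic, 1 M), above the separated molecules. The same change of standard state, with the low modes after Grimme, brings a barrier of 33.6 kcal/mol at ωB97M-V/def2-TZVP//B3LYP-D3(BJ)/def2-SVP in the gas phase, in free energy (low modes after Grimme, 1 M), above the separated molecules.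

Each of these barriers stands above the separated molecules. Where else can the count begin? The two partners also form a complex, and the minimum at the reactant end of the path is a starting point of its own. From that complex the calculation places a barrier of 28.1 kcal/mol at ωB97M-V/def2-TZVP//B3LYP-D3(BJ)/def2-SVP in the gas phase, in electronic energy, above the complex of the two partners. In free energy the same zero carries a barrier of 29.6 kcal/mol at ωB97M-V/def2-TZVP//B3LYP-D3(BJ)/def2-SVP in the gas phase, in free energy (harmonic, 1 M), above the complex of the two partners. How far apart do the two zeros lie? Counted from the complex of the two partners the barrier in electronic energy at B3LYP-D3(BJ)/def2-SVP in the gas phase is 11.6 kcal/mol higher than counted from the separated molecules. The depth of the complex is no sharp number here: in a double-zeta basis close partners borrow each other's basis functions, and that lowers both the complex and the transition state by a few kcal/mol against the separated molecules.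

Where does the step lead? The ring closure has a reaction energy of -15.3 kcal/mol at B3LYP-D3(BJ)/def2-SVP in the gas phase, in electronic energy, between the minima at the two ends of the path. The step has a reaction energy of -22.5 kcal/mol at ωB97M-V/def2-TZVP//B3LYP-D3(BJ)/def2-SVP in the gas phase, in electronic energy, between the minima at the two ends of the path.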